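In the step `c1(c(cccc1F)F)-c1n(-c2ccc(cc2)Cl)c(n[c:7]1[Cl:1])Cl.[NH:4]1CCCC1>>c1(c(c(F)ccc1)-c1n(-c2ccc(Cl)cc2)c(n[c:7]1[NH+:4]1CCCC1)Cl)F.[Cl-:1]`, C7-N4 forms and C7-Cl1 breaks. What happens here is an attack by a neutral amine at a heteroaryl carbon that carries chlorine.

The drawn structures define the case. C7 is a carbon of a five-membered ring that holds two nitrogens. One neighbour of C7 is a ring nitrogen with no substituent; the other is a ring carbon bearing a difluorophenyl group. The second ring nitrogen bears a chlorophenyl group, and the ring carbon between the two nitrogens bears a second chlorine, which remains in place in the product. N4 is the nitrogen of the pyrrolidine and carries one hydrogen. In the product, N4 keeps that hydrogen and has a formal positive charge, and chloride stands apart as the second product.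

Three matters are open. How stretched is the carbon-chlorine bond at the transition state, and how close has N4 come to C7? Which partner gives up electrons? How large is the barrier?

The reactant has C7-Cl1 measuring 1.71 Å at the reactant end of the path. The saddle point shows lengths of 1.74 Å for C7-N4 and 1.89 Å for C7-Cl1 in the transition structure. The product side has C7-N4 measuring 1.43 Å at the path's end.

Lengths describe only part of the bonding, so bond orders are the next measure. For these, GFN2-xTB yielded both the charges and the Wiberg bond orders. The transition state has C7-N4 with a bond order of 0.57 at the transition state and C7-Cl1 with a bond order of 0.79.

And the flow of electrons between the partners? The pyrrolidine has given up charge at the transition state, and the substrate has taken up charge at the transition state.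

That leaves the height of the step. The source of both geometries and energies is OrbMol v2, which is a neural network potential. Gas-phase free energy (298 K, 1 atm, low modes after Grimme) is meant, measured from the separated molecules, unless said otherwise. The calculation gives this step a barrier of 41.0 kcal/mol. A single starting conformer underlies the barrier. The potential was built to copy ωB97M-V in def2-TZVPD. To agree with DFT on like steps, the energy of the saddle point was lowered by three tenths of a kcal/mol.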